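Swap the group on one carbon of an alkene, and what becomes of the barrier and of the transition state? Look at the reaction as drawn for the cyclopropyl member: `Cl[C:9]#[N+:3][N-:6]c1ccccc1.C1CC1[CH:1]=[CH2:7]>>Cl[C:9]1=[N:3][N:6](c2ccccc2)[CH2:7][C@@H:1]1C1CC1`. On the left you have `Cl[C:9]#[N+:3][N-:6]c1ccccc1`, a chain of C9, N3 and N6 with chlorine on C9 and a phenyl ring on N6. Beside it stands the alkene `C1CC1[CH:1]=[CH2:7]`, with its double bond between C1 and C7. Two bonds form in this step, C9-C1 and N6-C7, and the two molecules end up joined in the ring of the product.

Now the methylcarbamoyl member: its alkene is `CNC(=O)[CH:1]=[CH2:7]`. The cyclopropyl group has gone from C1, and the methylcarbamoyl group stands there in its place, bound through its carbonyl carbon. C7 carries no group in either member, and everything else is the same. Where does that put the change? Right on a reacting atom: C1 is the carbon of the new bond C9-C1. The other new bond, N6-C7, starts from C7, the neighbour of C1.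

So you have three questions. Does the barrier change, and in which direction? Which of the two new bonds responds at the transition state? And does the end of the step change with it?

Take the barrier. The setting, unless another is named: electronic energy, ωB97M-V/def2-TZVP//B3LYP-D3(BJ)/def2-SVP, the gas phase, with a barrier measured from the separated molecules. From the cyclopropyl member to the methylcarbamoyl member the barrier in electronic energy above the separated molecules at ωB97M-V/def2-TZVP//B3LYP-D3(BJ)/def2-SVP in the gas phase goes down by 3.6 kcal/mol, from 4.2 kcal/mol to 0.6 kcal/mol.

Now go to the two transition states, and judge for yourself what you see in them. By bond order is meant the Wiberg bond order in the IAO basis, at B3LYP-D3(BJ)/def2-SVP. The group stands on C1. Ask about C9-C1, then about N6-C7. The optimised structures have lengths of 2.38 Å for C9-C1 and 2.49 Å for N6-C7 at the transition state of the cyclopropyl member, and lengths of 2.38 Å for C9-C1 and 2.42 Å for N6-C7 at the transition state of the methylcarbamoyl member. Set side by side, the two members are about the same in the C9-C1 distance and the mean share of their change in bond order that the two forming bonds have made, all at the transition state. What about N6-C7? N6-C7 at the transition state of the methylcarbamoyl member, 2.42 Å, is shorter than that bond at the transition state of the cyclopropyl member, 2.49 Å. How evenly do the two new bonds come along? N6-C7 and C9-C1 are about equally far along at the transition state of the methylcarbamoyl member, and the synchronicity at the transition state of the cyclopropyl member, 0.92, is smaller than that at the transition state of the methylcarbamoyl member, 0.99. How far along the path do you stand? The transition state is early in both members.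

Where does the step end? Each member closes to its own product, here `CNC(=O)[C@@H]1CN(c2ccccc2)N=C1Cl` for the methylcarbamoyl member. The reaction energy in electronic energy between the separate, relaxed molecules of the two sides at ωB97M-V/def2-TZVP//B3LYP-D3(BJ)/def2-SVP in the gas phase for the cyclopropyl member, -75.9 kcal/mol, and that for the methylcarbamoyl member, -75.3 kcal/mol, are about the same. Set a second pair of barriers beside the first: the barrier in electronic energy above the separated molecules at B3LYP-D3(BJ)/def2-SVP in the gas phase for the methylcarbamoyl member, -3.7 kcal/mol, is lower than that for the cyclopropyl member, 0.1 kcal/mol.

Does the N6-C7 distance at the transition state go along with the barrier in this pair?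

In this pair the lower barrier in electronic energy above the separated molecules at ωB97M-V/def2-TZVP//B3LYP-D3(BJ)/def2-SVP in the gas phase goes with the shorter N6-C7 distance at the transition state.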